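`C[S@+:7]([CH2-:3])[CH2:9][CH2:8]c1cccc(Cl)c1`

Note to self, structures first. S7 is a sulfonium centre with a formal plus charge, a defined configuration as drawn, and three carbon partners: a methyl group, the methylene C3 with its formal minus charge, and the methylene C9; next along the chain, C8 carries a meta-chlorophenyl ring, H8 and one further hydrogen: `C[S@+:7]([CH2-:3])[CH2:9][CH2:8]c1cccc(Cl)c1>>C[S:7][CH3:3].Clc1cccc([CH:8]=[CH2:9])c1`. As drawn, from left to right, this step is an alpha',beta elimination of a free sulfonium ylide over five centres, the ylide carbon taking the beta hydrogen, giving an alkene and a sulfide.

One molecule stands on the left, two on the right. H8 passes from C8 to C3: H8-C3 forms and H8-C8 breaks. C3 thereby becomes a methyl group on S7. C9-S7 breaks in the same step, which leaves S7 as the neutral sulfur of dimethyl sulfide, with no stereocentre there. C8-C9 rises to a double bond. In the alkene, meta-chlorostyrene, C9 is the terminal methylene and C8 holds the aryl ring and a single hydrogen.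

A solvent model enters by single points alone, on the geometries optimised in the gas phase; each barrier stands above the reactant at its lowest located minimum; the level is B3LYP-D3(BJ)/def2-SVP throughout, and the kind of energy is electronic. The barrier of this step is 9.5 kcal/mol in the gas phase, 10.0 kcal/mol in a conductor-like polarizable continuum model of acetonitrile; the shift with the change of medium is +0.5 kcal/mol. Among the steps counted for the class, 62 in all, the barrier shifts by a median of +1.2 kcal/mol, in eight of ten steps by +0.3 kcal/mol to +2.2 kcal/mol; this step belongs to those counted and lies within that span. When a further step of the class is taken up, add 1.2 kcal/mol to the value in the gas phase, and the result estimates that step's barrier in the conductor-like model of acetonitrile, in most cases within 1.0 kcal/mol, the span's greatest distance from the median; what the margin covers is the shift's spread among the counted steps, not a model's error; with 1.0 kcal/mol of margin on 1.2 kcal/mol, eight cases of ten share the sign of the shift, while its size runs from +0.3 kcal/mol to +2.2 kcal/mol: which way is settled, how far is not. Taking this step as the case, 9.5 kcal/mol plus 1.2 kcal/mol is 10.7 kcal/mol; computed in the conductor-like model of acetonitrile, the barrier is 10.0 kcal/mol, so that 0.7 kcal/mol lies between the two, inside the margin; the barrier in the gas phase, left as it is, lies 0.5 kcal/mol from the value computed in the conductor-like model of acetonitrile: nearer than the rule's estimate.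

How often such an estimate holds was counted on some computed cases of the class; for further cases it may hold less often.

On the same geometries the more reliable ωB97M-V/def2-TZVP gives this step a gas-phase barrier of 17.0 kcal/mol.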